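In `O=[C:3]=[CH2:4].CC(C)(C(F)(F)F)[C:9]#[CH:5]>>CC(C)(C(F)(F)F)[C:9]1=[CH:5][CH2:4][C:3]1=O` the bonds to be made are C4-C5 and C3-C9, and the multiple bonds C4-C3 and C9-C5 each give up one of their bonds, with no atom cut loose. The step drawn here, read from left to right, is a [2+2] cycloaddition of a ketene with an alkyne to a cyclobutenone.

The ketene `[CH2:4]=[C:3]=O` is a chain of three heavy atoms. C3 stands in the middle of it, double-bonded to the oxygen on one side and to C4 on the other, and it carries no hydrogen. C4 is the methylene end of the chain, with two hydrogens and no other substituent. The alkyne `[CH:5]#[C:9]C(C)(C)C(F)(F)F` is a terminal one: C5 carries one hydrogen, and C9 carries a quaternary carbon. That quaternary carbon bears two methyl groups and a trifluoromethyl group, and none of its bonds stands among those that change.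

The labels give the pairing. The methylene end C4 is joined to C5, the alkyne carbon with the hydrogen, and the new bond C3-C9 joins the central ketene carbon to the alkyne carbon with the substituent. C4-C3 drops to a single bond. C9-C5, a triple bond in the alkyne, drops to a double bond. What is new in the product `CC(C)([C:9]1=[CH:5][CH2:4][C:3]1=O)C(F)(F)F` is a four-membered ring of C3, C4, C5 and C9. C3 is now a ring ketone carbon that keeps its oxygen, C4 is a ring methylene, and C5 and C9 are the two ends of the ring double bond, with the hydrogen on C5 and the quaternary carbon on C9.

Electronic energies in the gas phase, barriers from the separated molecules; both levels on geometries from B3LYP-D3(BJ)/def2-SVP. The barrier of this step: 22.8 kcal/mol at B3LYP-D3(BJ)/def2-SVP; 29.9 kcal/mol at ωB97M-V/def2-TZVP; the move, +7.1 kcal/mol. Among the 51 steps of its class computed alike the median move is +6.7 kcal/mol; between +5.7 kcal/mol and +7.8 kcal/mol lie eight of ten: this step lies inside that span. The barrier at B3LYP-D3(BJ)/def2-SVP with the class's median added came within 1.1 kcal/mol of the barrier at ωB97M-V/def2-TZVP in eight of ten or more of these steps: allow for as much on a next step of the class. This step's own sum, 29.5 kcal/mol, misses its barrier at ωB97M-V/def2-TZVP by 0.4 kcal/mol: within the allowance; without the median added the miss is 7.1 kcal/mol; this step is itself among the 51 steps counted.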